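Start with what is drawn: `C=C/[CH:3]=[N+:1](/C)[CH2-:5].C[C:6]#[C:2]c1ncco1>>C=C[C@H:3]1[N:1](C)[CH2:5][C:2](c2ncco2)=[C:6]1C`. On the left, `C=C/[CH:3]=[N+:1](\[CH2-:5])C` has a vinyl group on C3, a methyl group on N1 and two hydrogens on C5, with a formal positive charge on N1 and a formal negative charge on C5. Its partner `C[C:6]#[C:2]c1ncco1` has a methyl group on C6 and an oxazole ring on C2. As drawn, from left to right, this step is a 1,3-dipolar cycloaddition of an azomethine ylide to an alkyne. As drawn, C3-C6 forms, C5-C2 forms, and C3-N1 drops to a single bond. The triple bond of the alkyne ends up as a double bond, and the five-membered ring of the product holds N1, C3, C6, C2 and C5. C3 keeps its vinyl group, and C2 keeps its oxazole ring.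

How high is the climb, and how far down does the step go? The forecaster reasoned that an ylide carrying only a methyl and a vinyl group should add readily to an alkyne activated by the oxazole ring. The forecaster judged that losing the vinyl conjugation at C3 and carrying a methyl on C6 should raise the barrier somewhat. The forecaster also reasoned that trading an alkyne pi bond and the delocalized system of the ylide for two carbon-carbon sigma bonds should give a negative reaction energy. Losing the vinyl conjugation and closing the ring were expected to take back part of that gain.

Now for the numbers: what follows is electronic energy at ωB97M-V/def2-TZVP on geometries from B3LYP-D3(BJ)/def2-SVP in the gas phase, with each barrier counted from the complex of the two partners, wherever nothing else is named. Electronic energy gives a barrier that comes to 7.5 kcal/mol in electronic energy above the complex of the two partners at ωB97M-V/def2-TZVP//B3LYP-D3(BJ)/def2-SVP in the gas phase. The blind forecast of 7.0 kcal/mol for the barrier in electronic energy above the complex of the two partners at ωB97M-V/def2-TZVP//B3LYP-D3(BJ)/def2-SVP in the gas phase was 0.5 kcal/mol too low, which counts as a hit.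

That figure is only the first kind of energy a chemist could quote. Zero-point energy is the energy of vibration that a molecule keeps even in its lowest state. Including it gives a barrier that comes to 8.0 kcal/mol in electronic energy with zero-point energy above the complex of the two partners at ωB97M-V/def2-TZVP//B3LYP-D3(BJ)/def2-SVP in the gas phase. Enthalpy brings a barrier that comes to 7.0 kcal/mol in enthalpy above the complex of the two partners at ωB97M-V/def2-TZVP//B3LYP-D3(BJ)/def2-SVP in the gas phase. Free energy brings a barrier that comes to 10.5 kcal/mol in free energy (harmonic, 1 atm) above the complex of the two partners at ωB97M-V/def2-TZVP//B3LYP-D3(BJ)/def2-SVP in the gas phase. The other standard state gives a barrier that comes to 10.5 kcal/mol in free energy (harmonic, 1 M) above the complex of the two partners at ωB97M-V/def2-TZVP//B3LYP-D3(BJ)/def2-SVP in the gas phase. A different handling of the low modes gives a barrier that comes to 9.4 kcal/mol in free energy (low modes after Grimme, 1 atm) above the complex of the two partners at ωB97M-V/def2-TZVP//B3LYP-D3(BJ)/def2-SVP in the gas phase.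

The method is the next thing to vary. Keeping the structures of the saddle point and of the minima on both sides as B3LYP-D3(BJ)/def2-SVP gave them, the barrier in electronic energy above the complex of the two partners in the gas phase is 7.8 kcal/mol at B3LYP-D3(BJ)/def2-SVP, 7.8 kcal/mol at B3LYP/6-31G(d), 7.8 kcal/mol at M06-2X/6-311+G(d,p), 6.8 kcal/mol at M06-2X/6-31G(d) and 7.5 kcal/mol at ωB97M-V/def2-TZVP.

Solvent comes in last. Going from the gas phase to a conductor-like polarizable continuum model of acetonitrile at B3LYP-D3(BJ)/def2-SVP, in electronic energy, lowers the barrier, counted from the complex of the two partners, by 1.1 kcal/mol.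

That leaves where the step ends up. The step shows a -70.1 kcal/mol reaction energy in electronic energy between the minima at the two ends of the path at B3LYP-D3(BJ)/def2-SVP in the gas phase. The step also shows a -77.9 kcal/mol reaction energy in electronic energy between the minima at the two ends of the path at ωB97M-V/def2-TZVP//B3LYP-D3(BJ)/def2-SVP in the gas phase. On the energy of the whole step, the blind forecast of -62.0 kcal/mol for the reaction energy in electronic energy between the minima at the two ends of the path at ωB97M-V/def2-TZVP//B3LYP-D3(BJ)/def2-SVP in the gas phase was 15.9 kcal/mol too high.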